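`COC(OC)[C@H:3]([CH:2]=[CH2:7])[N+:5](C)(C)[O-:9]>>COC(OC)/[CH:3]=[CH:2]/[CH2:7][O:9][N:5](C)C`

`C[N+:5](C)([C@@H:3](c1ccccc1F)[CH:2]=[CH2:7])[O-:9]>>C[N:5](C)[O:9][CH2:7]/[CH:2]=[CH:3]/c1ccccc1F`

One class holds both reactions shown: taken from left to right as drawn, either one is a [2,3]-Meisenheimer rearrangement of an allylic amine oxide.

The single change between the two reactions lies in the group on C3: the dimethoxymethyl member carries there a carbon with two methoxy groups, the 2-fluorophenyl member a benzene ring with fluorine on the ring carbon next to the point of attachment. On the left-hand side of each reaction stands an allylic amine oxide. N5 bears a positive formal charge and is bonded to two methyl groups, to C3 and to O9, which bears a negative formal charge; C3 is a stereocentre and also holds C2, joined by a double bond to the terminal carbon C7. On the right-hand side stands an uncharged open chain in which N5 is joined to O9, O9 to the methylene carbon C7, and C7 to C2. In both members the C7-O9 bond forms and the C3-N5 bond breaks. C2-C3 rises to a double bond, drawn trans, and C7-C2 drops to a single bond. The varied group is bonded to C3 on each side, and C3 is an atom whose bonds change. The atoms of the new bond, C7 and O9, do not carry the group.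

Reactants and products keep the structures optimised at B3LYP-D3(BJ)/def2-SVP, at whichever level their energy is computed; the reaction energies compared are electronic ones, for the gas phase; lower means further towards the negative; at 1.0 kcal/mol or less apart, two reaction energies are too close to call; one definition serves both members: right-hand side less left-hand side, taken between the reactant and the product, each at its lowest located minimum. The dimethoxymethyl member's reaction energy at M06-2X/def2-TZVP amounts to -11.4 kcal/mol, the 2-fluorophenyl member's to -14.0 kcal/mol: the 2-fluorophenyl member is lower in reaction energy by 2.6 kcal/mol. The dimethoxymethyl member has a reaction energy of -11.5 kcal/mol at ωB97M-V/def2-TZVP, the 2-fluorophenyl member one of -13.4 kcal/mol; the 2-fluorophenyl member's reaction energy is the lower of the two, by 1.9 kcal/mol. Subtracting the dimethoxymethyl member's reaction energy from the 2-fluorophenyl member's gives the energy of a formal exchange: the 2-fluorophenyl member's reaction forwards, the dimethoxymethyl member's backwards. The shifts from M06-2X/def2-TZVP to ωB97M-V/def2-TZVP are -0.1 kcal/mol (the dimethoxymethyl member) and +0.6 kcal/mol (the 2-fluorophenyl member); the difference between the two changes by 0.7 kcal/mol, from -2.6 kcal/mol to -1.9 kcal/mol. The count for this class covers 128 pairs built from 81 reactions: the median shift of a reaction energy is 0.8 kcal/mol in size, the median change of a difference 0.3 kcal/mol; eight in ten differences change by 0.5 kcal/mol or less; a lower member is named at M06-2X/def2-TZVP in 79 pairs; at ωB97M-V/def2-TZVP that member stays lower in 72, gives way in none, and the call is too close in 7; the pairs counted for the class include this pair. Given a further pair from this class, the difference at ωB97M-V/def2-TZVP can be put equal to the one at M06-2X/def2-TZVP, a rule that is off by 0.5 kcal/mol or less eight times out of ten; of the 79 ranked pairs the ranking survives in 72; one reaction energy alone shifts by 0.8 kcal/mol in the median, at least double the 0.3 kcal/mol of a difference; the 0.5 kcal/mol reflects how the differences scatter, not how accurate either level is. This pair's own difference changes by 0.7 kcal/mol between the two settings, outside the rule's 0.5 kcal/mol; the 2-fluorophenyl member stays the lower member, at M06-2X/def2-TZVP and at ωB97M-V/def2-TZVP.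

How often such an estimate holds was counted on some computed cases of the class; for further cases it may hold less often.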